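The bonds we have to make and break can be read from `Cl[C:7]1=[C:8](c2ccco2)[C@@H:1]2CC[C@H:9]1[C:2]2=[O:5]>>[O+:5]#[C-:2].Cl[C:7]1=[CH:9]CC[CH:1]=[C:8]1c1ccco1`. C9-C2 and C1-C2 break, and no pair of atoms that stands apart on the left is joined on the right. What we make is bond order: C9-C7 rises to a double bond and C8-C1 rises to a double bond, while C7-C8 drops to a single bond. C2-O5 is drawn double on the left and triple on the right. Look at the drawing again: C2 bridges C1 and C9 across a six-membered ring, with the chlorine on C7 and the furan ring on C8. The step drawn here, read from left to right, is a cheletropic loss of carbon monoxide from a cyclic ketone to a diene.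

We located the saddle point and the minima on both sides at B3LYP-D3(BJ)/def2-SVP in gas phase, and every other level we use today is a single point on those geometries. Two questions stand on the board. How high is the saddle point above the reactant, and where do the products lie? And how far do those two numbers differ from one level to the next? Energies are given in electronic energy at B3LYP-D3(BJ)/def2-SVP in the gas phase, unless something else is named, and a barrier is counted from the reactant at its lowest located minimum.

We start from the level of the geometries. The calculation gives a barrier in electronic energy above the reactant at its lowest located minimum at B3LYP-D3(BJ)/def2-SVP in the gas phase that comes to 36.6 kcal/mol. For the two sides of the step it has a reaction energy of 14.6 kcal/mol in electronic energy between the separate, relaxed molecules of the two sides at B3LYP-D3(BJ)/def2-SVP in the gas phase.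

Now we keep the functional and change the basis set, which takes us to B3LYP-D3(BJ)/6-31G(d). On those geometries we now have a barrier in electronic energy above the reactant at its lowest located minimum at B3LYP-D3(BJ)/6-31G(d)//B3LYP-D3(BJ)/def2-SVP in the gas phase that comes to 35.4 kcal/mol. The two sides of the step stand at a reaction energy of 15.0 kcal/mol in electronic energy between the separate, relaxed molecules of the two sides at B3LYP-D3(BJ)/6-31G(d)//B3LYP-D3(BJ)/def2-SVP in the gas phase. Set against B3LYP-D3(BJ)/def2-SVP, B3LYP-D3(BJ)/6-31G(d)//B3LYP-D3(BJ)/def2-SVP lowers the barrier, counted from the reactant at its lowest located minimum, by 1.2 kcal/mol, both in electronic energy in the gas phase.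

Next comes a different functional with a different basis set, M06-2X/def2-TZVP. Here the step has a barrier in electronic energy above the reactant at its lowest located minimum at M06-2X/def2-TZVP//B3LYP-D3(BJ)/def2-SVP in the gas phase that comes to 37.2 kcal/mol. Its two sides are separated by a reaction energy of 8.4 kcal/mol in electronic energy between the separate, relaxed molecules of the two sides at M06-2X/def2-TZVP//B3LYP-D3(BJ)/def2-SVP in the gas phase. Set against B3LYP-D3(BJ)/def2-SVP, M06-2X/def2-TZVP//B3LYP-D3(BJ)/def2-SVP moves the barrier, counted from the reactant at its lowest located minimum, by 0.6 kcal/mol, which counts as about the same, both in electronic energy in the gas phase.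

Two levels remain on our list, and they share a functional. We take the basis set of the geometries to begin with, PBE0-D3(BJ)/def2-SVP. For the saddle point we now write down a barrier in electronic energy above the reactant at its lowest located minimum at PBE0-D3(BJ)/def2-SVP//B3LYP-D3(BJ)/def2-SVP in the gas phase that comes to 43.7 kcal/mol. Beside it goes a reaction energy of 25.3 kcal/mol in electronic energy between the separate, relaxed molecules of the two sides at PBE0-D3(BJ)/def2-SVP//B3LYP-D3(BJ)/def2-SVP in the gas phase. Set against B3LYP-D3(BJ)/def2-SVP, PBE0-D3(BJ)/def2-SVP//B3LYP-D3(BJ)/def2-SVP raises the barrier, counted from the reactant at its lowest located minimum, by 7.1 kcal/mol, both in electronic energy in the gas phase.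

The list closes with PBE0-D3(BJ)/def2-TZVP, the basis set we met a moment ago. On the same geometries we write down a barrier in electronic energy above the reactant at its lowest located minimum at PBE0-D3(BJ)/def2-TZVP//B3LYP-D3(BJ)/def2-SVP in the gas phase that comes to 41.3 kcal/mol. Beside it goes a reaction energy of 21.0 kcal/mol in electronic energy between the separate, relaxed molecules of the two sides at PBE0-D3(BJ)/def2-TZVP//B3LYP-D3(BJ)/def2-SVP in the gas phase. Set against B3LYP-D3(BJ)/def2-SVP, PBE0-D3(BJ)/def2-TZVP//B3LYP-D3(BJ)/def2-SVP raises the barrier, counted from the reactant at its lowest located minimum, by 4.8 kcal/mol, both in electronic energy in the gas phase.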